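`CC(C)(C)[N:2]=[N+:4]=[N-:8].C[C:7]#[C:3]Br>>CC(C)(C)[n:2]1[n:4][n:8][c:3](Br)[c:7]1C`

`O=[N+]([O-])c1cccc([N:2]=[N+:4]=[N-:8])c1.C[C:7]#[C:3]Br>>C[c:7]1[n:2](-c2cccc([N+](=O)[O-])c2)[n:4][n:8][c:3]1Br`

The two reactions shown share their class: either one, taken from left to right as drawn, is a 1,3-dipolar cycloaddition of an azide to an alkyne.

The tert-butyl member and the 3-nitrophenyl member differ in one group, the one bonded to N2. On the left-hand side of each reaction stand two molecules. One is an azide, its chain of three nitrogen atoms running N2, N4, N8, with a formal positive charge on N4 and a formal negative charge on N8. The other is an alkyne whose triple bond joins C7, which bears a methyl group, to C3, which bears a bromine atom. On the right-hand side of each stands a single molecule with a ring of five atoms, in the sequence N2, N4, N8, C3, C7. The right-hand side has two bonds that the left-hand side lacks, N2-C7 and N8-C3, and these close the ring. The triple bond between C7 and C3 is gone, and the two carbons are neighbours in the ring. The formal charges on N4 and N8 are gone as well. In the tert-butyl member the central carbon of the group, which carries three methyl groups, is bonded directly to N2, an atom whose bonds change, on both sides. In the 3-nitrophenyl member a benzene ring is bonded to N2 through one of its carbons, on both sides, and the nitro group stands further off, on the ring position next but one to that carbon.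

One definition serves both members: right-hand side less left-hand side, taken between the separate, relaxed molecules of the two sides; lower means more negative or less positive, and a lower member is named only where the two differ by more than 1.0 kcal/mol; the four reaction energies are computed at B3LYP-D3(BJ)/def2-SVP for the gas phase; structures are not part of the comparison: reactants and products are those of B3LYP-D3(BJ)/def2-SVP, and so are the harmonic frequencies; a molecule's zero-point-corrected energy takes in, beside the electronic energy, the energy that its harmonic vibrations keep at absolute zero.

The reaction energies in electronic energy are -73.6 kcal/mol (the tert-butyl member) and -72.3 kcal/mol (the 3-nitrophenyl member); the two differ by 1.3 kcal/mol, with the tert-butyl member the lower.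

In the zero-point-corrected energy the reaction energy of the tert-butyl member is -69.0 kcal/mol and that of the 3-nitrophenyl member -68.1 kcal/mol: a difference of 0.9 kcal/mol, too close to call.

The 3-nitrophenyl member's reaction energy less the tert-butyl member's equals the energy of an exchange on paper, in which the 3-nitrophenyl member's reaction runs forwards and the tert-butyl member's backwards.

On going from electronic energy to the zero-point-corrected energy the reaction energy of the tert-butyl member shifts by +4.6 kcal/mol, the one of the 3-nitrophenyl member by +4.2 kcal/mol; with its sign, the difference is +1.3 kcal/mol before and +0.9 kcal/mol after the change, 0.4 kcal/mol apart.

In this class, where 420 pairs of 327 reactions are counted, the median shift of a reaction energy is 5.0 kcal/mol in size, the median change of a difference 0.1 kcal/mol; eight in ten differences change by 0.3 kcal/mol or less; 264 pairs can be ranked in electronic energy, and in the zero-point-corrected energy the ranking is unchanged in 255, reversed in none and lost, as too close, in 9; this pair was itself counted.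

For one more pair from the class, take the difference in the zero-point-corrected energy to be its value in electronic energy: within 0.3 kcal/mol of that value eight times out of ten; in 255 of the 264 ranked pairs the lower member stays the same; one reaction energy alone shifts by 5.0 kcal/mol in the median, at least double the 0.1 kcal/mol of a difference; the 0.3 kcal/mol reflects how the differences scatter, not how accurate the harmonic treatment is.

Held against that rule, this pair's difference changes by 0.4 kcal/mol, outside the rule's 0.3 kcal/mol; and a ranking is possible in electronic energy (the tert-butyl member lower) but not in the zero-point-corrected energy.

How often such an estimate holds was counted on some computed cases of the class; for further cases it may hold less often.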